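The bonds to be made and broken are read from the reaction as drawn, `CC(=O)[C:13]1=[CH:8][CH2:1][CH2:10][CH:4]=[C:3]1C.[CH2:6]=[CH2:9]>>CC(=O)[c:13]1[cH:8][cH:1][cH:10][cH:4][c:3]1C.[CH3:6][CH3:9]`: H1-C6 and H10-C9 form, H1-C1 and C10-H10 break. The step drawn here, read from left to right, is a transfer of two hydrogens from a dihydroarene to an alkene, drawn as one step. The dihydroarene is a six-membered carbon ring with the atom sequence C13, C8, C1, C10, C4, C3. It holds two double bonds, C13-C8 and C4-C3, linked through the single bond between C13 and C3. C13 bears an acetyl group and C3 a methyl group. C1 and C10 are neighbouring methylene carbons, and each carries one of the transferred hydrogens: H1 on C1, H10 on C10. The alkene is ethene, with C6 and C9 joined by a double bond and two hydrogens on each carbon. In the products the six-membered ring is a benzene ring, with one hydrogen on each of C1 and C10, and C1-C10, C1-C8 and C10-C4 gain double-bond character. C6-C9 drops to a single bond, and C6 and C9 are now the two methyl carbons of ethane, each with three hydrogens. One level throughout, B3LYP-D3(BJ)/def2-SVP, geometries and harmonic frequencies included; 298.15 K, ideal gases at 1 atm each; in this class two molecules meet at the saddle point; each barrier is taken from the separated molecules. The Gibbs free energy of activation is the electronic barrier plus the changes in zero-point energy and thermal enthalpy, plus the entropy term, which is minus the temperature times the change in entropy. In electronic energy the barrier is 22.9 kcal/mol, in free energy 31.6 kcal/mol: this step's correction comes to +8.7 kcal/mol. +12.0 kcal/mol is the entropy term by itself: where two molecules moved and turned freely, one unit does so at the saddle point, and the rest has become vibration. The class is counted over 50 steps: their median correction is +8.7 kcal/mol, and four in five of them fall between +8.4 kcal/mol and +9.8 kcal/mol; the step told here lies inside that range. The class's lesson for a further step: electronic barrier plus 8.7 kcal/mol for the barrier in free energy; a margin of 1.1 kcal/mol covered at least four in five counted steps. For this step the sum is 31.6 kcal/mol, the computed barrier 31.6 kcal/mol: a gap of 0.0 kcal/mol, inside the margin. With the geometries unchanged, a better level, ωB97M-V/def2-TZVP, gives this step an electronic barrier of 34.5 kcal/mol.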